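Two new bonds have to be made in `C[c:2]1c(=O)o[cH:4][cH:3][cH:9]1.OC[C:6]#[CH:8]>>C[C@@:2]12C(=O)O[C@@H:4]([CH:3]=[CH:9]1)[C:6](CO)=[CH:8]2`: C2-C8 and C4-C6. C2 carries the methyl group, C8 is the terminal alkyne carbon, and C6 carries the hydroxymethyl group. Nothing is drawn as broken outright, yet the bonds around these atoms must still change: C2-C9 drops to a single bond, C3-C4 drops to a single bond, C9-C3 rises to a double bond, and the triple bond C8-C6 becomes a double bond. The step drawn here, read from left to right, is a Diels-Alder reaction of a 2-pyrone with an alkyne.

A sceptic asks what has to be pinned down before anyone speaks of "the barrier" of this step. Which kind of energy is meant? Counted from which zero? How far does the number move when either choice is altered? Barriers are counted from the separated molecules; unless something else is named they are given in electronic energy, in the gas phase, at ωB97M-V/def2-TZVP//B3LYP-D3(BJ)/def2-SVP. For this step the calculation gives a barrier in electronic energy above the separated molecules at ωB97M-V/def2-TZVP//B3LYP-D3(BJ)/def2-SVP in the gas phase that comes to 21.7 kcal/mol.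

That number describes motionless nuclei. What happens once their vibrations are counted at the zero point? Here the step has a barrier in electronic energy with zero-point energy above the separated molecules at ωB97M-V/def2-TZVP//B3LYP-D3(BJ)/def2-SVP in the gas phase that comes to 22.5 kcal/mol. Thermal energy comes next. The enthalpy of activation is the enthalpy of the transition state minus that of the reactants, the heat that has to be taken up at constant pressure to reach the saddle point. The step then shows a barrier in enthalpy above the separated molecules at ωB97M-V/def2-TZVP//B3LYP-D3(BJ)/def2-SVP in the gas phase that comes to 22.0 kcal/mol.

What becomes of these values in free energy? The harmonic treatment yields a barrier in free energy (harmonic, 1 atm) above the separated molecules at ωB97M-V/def2-TZVP//B3LYP-D3(BJ)/def2-SVP in the gas phase that comes to 35.4 kcal/mol. How much rests on the treatment of the low modes? Grimme's treatment brings a barrier in free energy (low modes after Grimme, 1 atm) above the separated molecules at ωB97M-V/def2-TZVP//B3LYP-D3(BJ)/def2-SVP in the gas phase that comes to 35.7 kcal/mol. And what of the standard state? The harmonic case now brings a barrier in free energy (harmonic, 1 M) above the separated molecules at ωB97M-V/def2-TZVP//B3LYP-D3(BJ)/def2-SVP in the gas phase that comes to 33.5 kcal/mol. With the low modes handled after Grimme, the step has a barrier in free energy (low modes after Grimme, 1 M) above the separated molecules at ωB97M-V/def2-TZVP//B3LYP-D3(BJ)/def2-SVP in the gas phase that comes to 33.8 kcal/mol.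

One choice is still open: the zero. Two partners can meet in a complex before they react, and that minimum is a starting point of its own. From there the step has a barrier in electronic energy above the complex of the two partners at ωB97M-V/def2-TZVP//B3LYP-D3(BJ)/def2-SVP in the gas phase that comes to 31.6 kcal/mol. How far apart do the two zeros lie, and can that gap be taken as it stands? Counted from the complex of the two partners the barrier in electronic energy at B3LYP-D3(BJ)/def2-SVP in the gas phase is 14.3 kcal/mol higher than counted from the separated molecules. Keep basis-set superposition in mind: with a double-zeta basis, partners that sit close use each other's basis functions, so the complex and the saddle point both come out a few kcal/mol too low relative to the separated molecules. Free energy can be counted from the complex as well. Here the calculation reports a barrier in free energy (low modes after Grimme, 1 atm) above the complex of the two partners at ωB97M-V/def2-TZVP//B3LYP-D3(BJ)/def2-SVP in the gas phase that comes to 31.8 kcal/mol.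

Where does the path lead once the saddle point is passed? The step has a reaction energy in electronic energy between the minima at the two ends of the path at B3LYP-D3(BJ)/def2-SVP in the gas phase that comes to -22.9 kcal/mol. The step ends with a reaction energy in electronic energy between the minima at the two ends of the path at ωB97M-V/def2-TZVP//B3LYP-D3(BJ)/def2-SVP in the gas phase that comes to -29.4 kcal/mol.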